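Which bonds are made and broken in `COC(=O)[C:8](C(=O)OC)([CH3:5])[O:9][C:1](SC)=[S:6]>>COC(=O)[C:8](C(=O)OC)=[CH2:5].CS[C:1](=[O:9])[SH:6]`, and what barrier does the calculation give for this step?

As drawn, from left to right, this step is a Chugaev elimination.

H5-S6 has to be made, and H5-C5 and C8-O9 have to be broken. C5-C8 rises to a double bond, O9-C1 rises to a double bond, and C1-S6 drops to a single bond.

The reactant `COC(=O)[C:8]([CH3:5])([O:9][C:1](=[S:6])SC)C(=O)OC` is one molecule. Its carbon C8 bears four groups: two methyl ester groups, the methyl carbon C5 and the oxygen O9. C5 is the one neighbour of C8 that bears hydrogen, and H5 is one of its three hydrogens. O9 links C8 to C1, the central carbon of a dithiocarbonate unit. C1 bears three groups: O9, a methylsulfanyl group and the terminal sulfur S6, which is joined to C1 by a double bond. The atom that receives H5 is S6, and the two belong to the same molecule. The chain from C5 to S6 runs through C8, O9 and C1. At the saddle point the reacting atoms H5, C5, C8, O9, C1 and S6 form a ring of six atoms. The two ester groups and the methylsulfanyl group stand outside the list of changing bonds.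

One molecule gives two. In `[CH2:5]=[C:8](C(=O)OC)C(=O)OC`, C8 keeps its two ester groups and carries a new double bond to C5, now a methylene end. In `CS[C:1](=[O:9])[SH:6]`, C1 keeps the methylsulfanyl group and bears O9 as a carbonyl oxygen, and S6 now carries the former H5 as a thiol.

Barriers from the reactant at its lowest located minimum, in electronic energy, in the gas phase, on geometries optimised at B3LYP-D3(BJ)/def2-SVP.

-1.4 kcal/mol: by so much this step's barrier moves from B3LYP-D3(BJ)/def2-SVP, 35.6 kcal/mol, to B3LYP-D3(BJ)/def2-TZVP, 34.2 kcal/mol.

In its class, 73 steps computed alike, the same change comes to -1.6 kcal/mol in the median and to between -2.3 kcal/mol and -0.9 kcal/mol in eight of ten: this step lies inside that span.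

Add the class's median to a barrier at B3LYP-D3(BJ)/def2-SVP: in eight of ten or more of these steps the sum lay within 0.7 kcal/mol of the barrier at B3LYP-D3(BJ)/def2-TZVP; on a next step of the class allow for as much.

For this step the sum is 34.0 kcal/mol and the barrier at B3LYP-D3(BJ)/def2-TZVP 34.2 kcal/mol: 0.2 kcal/mol apart, within the allowance; with nothing added the two barriers lie 1.4 kcal/mol apart; this step is one of the 73 steps counted. B3LYP-D3(BJ)/def2-TZVP puts this step's barrier too low: on the same geometries ωB97M-V/def2-TZVP gives 43.9 kcal/mol.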